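Which bonds have to be made and broken to get from the left side to the right side of `CC[S:9]([CH2:6][CH3:1])=[N:7]C(=O)COC(C)=O>>[CH2:1]=[CH2:6].CC[S:9][NH:7]C(=O)COC(C)=O`?

Start with the labels: H1-N7 has to be made, and H1-C1 and C6-S9 have to be broken. The step drawn here, read from left to right, is a syn elimination of a sulfilimine over five centres, the nitrogen taking the beta hydrogen, giving an alkene and a sulfenamide. Now take the molecules in turn. The left side holds a single molecule, the sulfilimine `CC[S:9]([CH2:6][CH3:1])=[N:7]C(=O)COC(C)=O`. Its sulfur, S9, bears two ethyl groups and is drawn with a double bond to the nitrogen, N7. C6 is the methylene carbon of one of those ethyl groups, the carbon attached to S9, and C1 is the methyl carbon next to it, the carbon that carries H1. The five centres of the step are H1, C1, C6, S9 and N7. N7 bears an acyl group: its carbonyl carbon is attached directly to N7, and the chain runs on through a methylene to an acetate ester. The right side holds two molecules. One is ethene, `[CH2:1]=[CH2:6]`, built from C1 and C6: C1-C6 rises to a double bond. The other is the sulfenamide `CCSNC(=O)COC(C)=O`, in which the sulfur-nitrogen bond is drawn single.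

In this class one molecule becomes two; a reaction energy here is the product side's energy less the reactant side's, taken between the separate, relaxed molecules of the two sides; geometries, harmonic frequencies and energies are all computed at B3LYP-D3(BJ)/def2-SVP in the gas phase. The correction of this step is -2.5 kcal/mol: its reaction energy is 1.4 kcal/mol in electronic energy and -1.1 kcal/mol with zero-point energy. The correction is a change in zero-point energy, the energy that every vibration keeps even at absolute zero: where one molecule splits, some of its vibrations turn into translation and rotation of the two parts, which takes from the product side's zero-point energy. Across all classes, over 8,900 computed steps in which one molecule becomes two (none larger than 27 non-hydrogen atoms), the corrections have their median at -3.7 kcal/mol; -5.0 kcal/mol to -2.4 kcal/mol holds four in five; where no class is known, the rule by the count of molecules serves: take 3.7 kcal/mol off the electronic reaction energy and keep a margin of 1.3 kcal/mol. For the 95 steps counted in this class alone the correction has a median of -2.6 kcal/mol and spans -3.0 kcal/mol to -2.3 kcal/mol in four cases of five; this step lies inside that range. The class's own rule puts the reaction energy with zero-point energy of a further step of the class at its electronic reaction energy less 2.6 kcal/mol, margin 0.4 kcal/mol (how far that range reaches from its median: at least four in five of the counted steps stay within that margin); the two margins come from how far the corrections scatter; the error of the level itself is in neither. Worked on this step, the rule by the count of molecules gives -2.3 kcal/mol; the calculation has -1.1 kcal/mol; the two lie 1.2 kcal/mol apart, inside the count's margin of 1.3 kcal/mol. By the class's median, 1.4 kcal/mol less 2.6 kcal/mol, the estimate for this step is -1.2 kcal/mol: a gap of 0.1 kcal/mol to the computed -1.1 kcal/mol, inside the class's margin of 0.4 kcal/mol; on this step the class's rule is the closer of the two. This step's electronic reaction energy is better taken from ωB97M-V/def2-TZVP, which on the same geometries gives +6.1 kcal/mol. With zero-point energy that makes +3.6 kcal/mol, which is uphill, not downhill.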